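`C/[CH:6]=[C:9](\O)[CH:7](O)[NH2:5]`

Which bonds change in this step, and what margin do I keep on the barrier of a further step like it?

The ring of four atoms in which the bonds change at the saddle point runs C6, C7, N5, C9, and the step is drawn as `C/[CH:6]=[C:9](\O)[CH:7](O)[NH2:5]>>C[CH:6]1[C:9](O)([NH2:5])[CH:7]1O`. In this step a carbon-carbon bond forms, a carbon-nitrogen bond forms, a carbon-nitrogen bond breaks and a carbon-carbon double bond becomes a single bond; the steps of its class, steps that start from one molecule, taken from two public data sets and computed anew, all share this pattern of bonds between the same elements. For the class it counts which bonds change and which of them share an atom, nothing else in the molecule; no member has more than 10 non-hydrogen atoms.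

Start with the reactant, an open chain of four carbons with a methyl group at one end. C6 bears that methyl group and one hydrogen, and a double bond joins it to C9. C9 bears a hydroxyl group and is joined to C7. C7 bears a hydroxyl group, one hydrogen and the amino group, which is N5 with its two hydrogens. Now the changes between the labelled atoms. C7-N5 breaks and C9-N5 forms, and C7-C6 forms as well. C9-C6 drops to a single bond. The product is new in its three-membered carbon ring of C6, C7 and C9, and in C9, which now bears both the amino group and a hydroxyl group. C7 in that ring bears a hydroxyl group and one hydrogen.

Both barriers count from the minimum at the reactant end of the path, at B3LYP-D3(BJ)/def2-SVP in the gas phase, with geometries and harmonic frequencies of that level; in this class one molecule passes through the saddle point. Zero-point energy is what a molecule's vibrations keep at absolute zero; a barrier takes in its change from starting point to saddle point. A correction of -3.2 kcal/mol leads from this step's barrier of 76.2 kcal/mol in electronic energy to 73.0 kcal/mol with zero-point energy. Over 180 counted steps of the class: a median correction of -2.0 kcal/mol, -3.8 kcal/mol to -1.2 kcal/mol for four in five; this step's correction lies inside that range. A margin of 1.8 kcal/mol around the electronic barrier less 2.0 kcal/mol took in at least four in five of these steps: keep it for a further step. Tried on this step: 76.2 kcal/mol with 2.0 kcal/mol taken off comes to 74.2 kcal/mol; the calculation gives 73.0 kcal/mol: 1.2 kcal/mol off, inside the margin.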